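`C/[C:5](O)=[C:10](/N)[CH2:7][NH:4]C>>C[C:5](O)([C:10](N)=[CH2:7])[NH:4]C` is the first reaction and `Oc1n[cH:2][cH:1][nH]1>>OC1=[N+]=[C-:2][CH2:1]N1` is the second reaction. Note to later me: these notes go through both drawings atom by atom.

The first reaction, what goes in. `C/[C:5](O)=[C:10](/N)[CH2:7][NH:4]C` is an open chain, no ring anywhere. At its centre sits the carbon-carbon double bond between C5 and C10. C5 bears a methyl group and a hydroxyl group; that end of the double bond is an enol. C10 bears a primary amino group; seen from this end, the same double bond is an enamine. The remaining substituent on C10 is the methylene carbon C7. C7 is joined to N4, a secondary amine nitrogen with one hydrogen and a methyl group of its own. Reading along the chain gives N4, C7, C10, C5: four atoms in a row, nitrogen at one end and the hydroxyl-bearing carbon at the other.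

What changes. N4-C5 forms and C7-N4 breaks: the methylamino group leaves the methylene carbon and lands on the carbon that holds the hydroxyl group. C5-C10 drops to a single bond. C7-C10 rises to a double bond. At the saddle point the reacting atoms N4, C7, C10 and C5 form a ring of four. The product is `C[C:5](O)([C:10](N)=[CH2:7])[NH:4]C`. In it C5 has four single bonds: to its methyl group, to the hydroxyl oxygen, to N4 and to C10. A carbon with oxygen and nitrogen both attached was not there at the start. C7 is now the terminal methylene end of the new double bond. C10 keeps its amino group, and the enamine is still there with its double bond pointing the other way along the chain; the enol is gone. Every hydrogen sits in the product on the atom that bore it in the reactant: three on each methyl carbon, two on C7, two on the amino nitrogen, one on N4, one on the hydroxyl oxygen.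

Each barrier is counted from the minimum at the reactant end of the path; all stand at ωB97M-V/def2-TZVP on geometries from B3LYP-D3(BJ)/def2-SVP in the gas phase. Temperature 298.15 K; zero-point and thermal terms from a frequency calculation at B3LYP-D3(BJ)/def2-SVP. The barrier of the first reaction, kind by kind, in kcal/mol: 67.8 (electronic energy), 65.9 (with zero-point energy), 65.3 (enthalpy), 67.6 (free energy, harmonic, 1 atm), 67.0 (free energy, low modes after Grimme, 1 M).

The second reaction, what goes in: `Oc1n[cH:2][cH:1][nH]1`. The molecule is a hydroxyimidazole. Its ring has five members, three carbons and two nitrogens. The carbon between the two nitrogens bears the hydroxyl group. One nitrogen bears a hydrogen, the other bears none. C2 is joined to the bare nitrogen and carries H2. C1 is joined to the nitrogen with the hydrogen and carries a hydrogen of its own. C2 and C1 are ring neighbours, joined by one of the ring's double bonds. Bonds to hydrogen, read off the drawing: one on C2, one on C1, one on nitrogen, one on oxygen.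

What changes. C2-H2 breaks and C1-H2 forms: the hydrogen hops from one ring carbon to the carbon next door. C2-C1 drops to a single bond. At the saddle point the reacting atoms C1, C2 and H2 form a ring of three. The product is `OC1=[N+]=[C-:2][CH2:1]N1`. C1 is now a methylene carbon with two hydrogens. C2 has no hydrogen and is drawn with a formal negative charge. The nitrogen next to C2 is drawn with a formal positive charge and two double bonds, one to C2 and one to the hydroxyl-bearing carbon. The hydroxyl group and the nitrogen-hydrogen bond are drawn unchanged, and the five-membered ring stays closed.

The second reaction's barrier in kcal/mol: electronic energy 72.5; with zero-point energy 69.1; enthalpy 69.0; free energy (harmonic, 1 atm) 69.1; free energy (low modes after Grimme, 1 M) 69.1. From 1 atm to 1 M neither free-energy barrier moves: in each reaction one species becomes one saddle point. Apart from the standard state, the last step moves the first reaction's barrier by -0.6 and the second's by 0.0 kcal/mol: the low modes' treatment after Grimme.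

Now side by side, off the drawings. Alike: in each case one group moves from a carbon to another carbon of the same molecule, a drawn carbon-carbon double bond ends single, and the reacting atoms close a small ring at the saddle point. Unlike: an open chain against a five-membered ring; a methylamino group travelling across a three-carbon unit against a hydrogen going to the adjacent carbon; a ring of four reacting atoms against a ring of three; a product drawn free of formal charges, with a fresh terminal double bond, against a product drawn with a plus and a minus on neighbouring ring atoms. Set the two lists of changing bonds next to each other: in the second reaction a hydrogen is among the atoms whose bonds form or break, in the first reaction none is; both start from one molecule and end as one.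

For a migrating hydrogen beside a migrating methylamino group, the calculation finds that adding zero-point energy moves the second reaction's barrier by -3.4 and the first reaction's by -1.9 kcal/mol: the second reaction's step is the lower by 1.5 kcal/mol. Bonds to hydrogen can be counted straight off both drawings, and the first reaction has twelve modes above 2,500 cm-1 in the reactant and twelve at the saddle point; the second has four and three; in both the first count equals the number of bonds to hydrogen atoms; in the second reaction one bond to hydrogen breaks, C2-H2, and one such mode is missing at the saddle point; in the first reaction none breaks and none is missing. Hydrogen stretches on one side, everything else on the other: of the two zero-point steps the modes above 2,500 cm-1 give -0.3 in the first reaction and -4.8 kcal/mol in the second, 4.5 kcal/mol apart, the lower in the second reaction; all other modes together give -1.6 in the first and +1.4 kcal/mol in the second. My pair is a hydrogen hop beside a methylamino shift, and in this pair, as in 79 of 100 of its kind, the lower zero-point step is that of the reaction with a hydrogen among the atoms whose bonds form or break. The modes above 2,500 cm-1 are the stretches of the bonds to hydrogen; in the second reaction the hydrogen whose bond breaks has no such stretch at the saddle point, and that stretch's zero-point energy comes off the barrier.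

Back to the methylamino shift with its ring of four reacting atoms: among the 2,894 reactions from one molecule with no hydrogen among the atoms whose bonds form or break, whose changing bonds close a ring of four, the zero-point step has a median of -1.9 and its first and last tenth at -3.3 and -0.8 kcal/mol: the first reaction's, -1.9 kcal/mol, lies between these two tenths. Then the carbon-to-carbon hydrogen hop on the hydroxyimidazole ring: among the 830 reactions from one molecule, where a hydrogen goes from carbon to carbon, the zero-point step has a median of -3.7 and its first and last tenth at -5.2 and -2.7 kcal/mol: the second reaction's, -3.4 kcal/mol, lies between these two tenths. Lastly, shift and hop side by side: in electronic energy the second reaction's barrier is the higher by 4.7 kcal/mol, in free energy (low modes after Grimme, 1 M) by 2.1 kcal/mol: the gap has shrunk by 2.6 kcal/mol.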